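On seeing `O=[N+]([O-])c1ccc(OCc2ccsc2)cc1/C=C(/C[OH:7])c1ccccc1Cl.CN(C)c1cc[n+:5]([C:3](C)=O)cc1.CC(=O)[O-:9]>>C[C:3](=O)[O:7]C/C(=C/c1cc(OCc2ccsc2)ccc1[N+](=O)[O-])c1ccccc1Cl.CC(=O)[OH:9].CN(C)c1cc[n:5]cc1`, the forecaster thought at once of a highly electrophilic acyl pyridinium. As drawn, the step is an acyl transfer from an acyl pyridinium ion to an alcohol, with a carboxylate taking the proton. The forecaster had the structures, the bonds that change, the method and what was asked, and no number. In the drawn products O7 is bonded to C3, the former H7 is bonded to O9, and the ring nitrogen N5 is neutral.

How high should the barrier be? The forecaster pictured the reactants in the gas phase as a tightly bound ion pair. That attraction should deepen the minimum of the reactants. Charges would have to redistribute in part on the climb. Against this, the acetate should make O7 strongly nucleophilic with its proton drawn away. The collapse to neutral products should supply a large driving force. The forecaster judged that the dimethylamino group would strengthen C3-N5 somewhat and temper the electrophilicity. The neutral pyridine should remain a good leaving group. The forecaster judged the primary alcohol to be only modestly hindered. From these opposing pulls the forecaster inferred a figure for the barrier.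

What should the transition state look like? O7 should be substantially bonded to C3 there, with C3 pyramidalised. The forecaster reasoned that the alkoxide-like oxygen would be a far stronger donor than the pyridine. The leaving group should therefore be departing at that point. C3-N5 should be stretched beyond a normal single bond of this type. The forming O7-C3 bond should be fairly advanced and should stay clearly longer than in the ester product.

What do the computed structures and energies give? Energies and structures were computed with a neural network potential named OrbMol v2. The potential imitates ωB97M-V with def2-TZVPD. A small network trained on related steps at the potential's target DFT level corrected the electronic energies. Barriers count from the minimum at the start of the path, as gas-phase electronic energy; in that minimum the molecules form a single complex.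

How do the two sides compare in energy? The comparison yields a reaction energy that comes to -15.1 kcal/mol from one end of the path to the other, with the products together as one complex.

What is the barrier? The computation returns a 7.6 kcal/mol barrier. The blind forecast of 12.0 kcal/mol for the barrier proved 4.4 kcal/mol too high. A single arrangement and conformer of the partners was followed, and a lower one may exist.

Where does the proton stand? In the reactants H7 is bonded to O7, with an O7-H7 separation of 1.00 Å at the start of the path. The saddle point has O7-H7 of length 1.20 Å in the transition state and an H7-O9 distance of 1.21 Å at the saddle point. The products have H7-O9 at 0.98 Å at the product end. GFN2-xTB yielded the Wiberg bond orders. The saddle point carries O7-H7 with a bond order of 0.41 at the saddle point and H7-O9 with a bond order of 0.42.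

How far has C3-N5 stretched? The reactants have C3-N5 of length 1.45 Å in the path's first minimum, and the saddle point has C3-N5 measuring 1.52 Å in the transition state. The guess of 1.80 Å for C3-N5 proved 0.28 Å too long. The same structure carries C3-N5 with a bond order of 0.84.

What of the new bond, O7-C3? The saddle point carries O7-C3 with a bond order of 0.25. In the product the ester link has O7-C3 at 1.37 Å at the end of the path, and the saddle point has O7-C3 measuring 2.07 Å at the transition state. The guess of 1.65 Å for O7-C3 was 0.42 Å too short. The electronic energies include no zero-point energy, and a hydrogen moves in this step. The path ends with the pyridine off the carbon, and a shallow adduct in between cannot be ruled out at the reference level.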